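The 3-fluorophenyl member: `Fc1cccc([C:7]#[N+:5][O-:6])c1.C[C:1](C)=[CH2:3]>>C[C:1]1(C)[C:7](c2cccc(F)c2)=[N:5][O:6][CH2:3]1`

The hydrogen member: `[CH:7]#[N+:5][O-:6].C[C:1](C)=[CH2:3]>>C[C:1]1(C)[CH:7]=[N:5][O:6][CH2:3]1`

Read from left to right, both reactions drawn here are of one class: each is a 1,3-dipolar cycloaddition of a nitrile oxide to an alkene.

One change separates the two structures: the group on C7. In the hydrogen member, C7 carries a hydrogen atom; in the 3-fluorophenyl member, it carries a 3-fluorophenyl group, attached through a ring carbon. The fluorine stands on that ring, on a carbon that takes no part in the bond changes. Everything else is shared. Each nitrile oxide has the chain C7, N5, O6, with a triple bond C7-N5, a formal plus charge on N5 and a formal minus charge on O6. The alkene is the same molecule in both members: C1 bears two methyl groups and is double-bonded to C3, a methylene end. Two bonds form, C7-C1 and O6-C3. C1-C3 drops to a single bond, C7-N5 drops to a double bond, and no bond breaks as drawn. So the varied group sits directly on a reacting atom, C7, which gains a bond. Each product is a neutral five-membered ring running C1, C7, N5, O6, C3, with the two methyl groups on C1 and the varied group on C7.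

The geometries come from the gas phase for both media; every barrier below is an electronic energy at B3LYP-D3(BJ)/def2-SVP; the two barriers have the same kind of zero: the separated molecules; which barrier is the lower is said only for gaps over 1.0 kcal/mol.

The 3-fluorophenyl member's barrier stands at 13.4 kcal/mol and the hydrogen member's at 14.1 kcal/mol in the gas phase; the gap, 0.7 kcal/mol, is too close to call.

In a conductor-like polarizable continuum model of acetonitrile one finds a barrier of 14.4 kcal/mol for the 3-fluorophenyl member and of 15.5 kcal/mol for the hydrogen member: the 3-fluorophenyl member has the lower barrier, by 1.1 kcal/mol.

The change from the gas phase to the conductor-like model of acetonitrile moves the 3-fluorophenyl member's barrier by +1.0 kcal/mol and the hydrogen member's by +1.4 kcal/mol: the gap (the hydrogen member's barrier less the 3-fluorophenyl member's) goes from +0.7 kcal/mol to +1.1 kcal/mol and so moves by 0.4 kcal/mol.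

Over 781 counted pairs, made of 884 reactions of this class, the median size of a barrier's move is 1.6 kcal/mol, that of a gap's move 0.3 kcal/mol; 0.7 kcal/mol or less is the move of eight gaps in ten; of the 445 pairs whose gap is called in the gas phase, the order in the conductor-like model of acetonitrile is the same in 388, the reverse in 1 and too close to call in 56; this pair is one of those counted.

For a further pair of this class, carry the gap over from the gas phase to the conductor-like model of acetonitrile unchanged and allow 0.7 kcal/mol, which covers eight cases of ten; a single barrier is another matter: its median move, 1.6 kcal/mol, is at least twice the gap's, 0.3 kcal/mol; what is counted is what the change of medium does to a pair's gap, not the error of the continuum model.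

This pair's gap moves by 0.4 kcal/mol, within the allowance of 0.7 kcal/mol; and an order that cannot be called in the gas phase is called in the conductor-like model of acetonitrile: the lower barrier is the 3-fluorophenyl member's.

How often such an estimate holds was counted on some computed cases of the class; for further cases it may hold less often.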